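Student: How close can someone come to this reaction from the structures alone?

Tutor: Let us begin with what the forecaster could see, and what it could not. It had the structures, the bonds that change and the question. It saw no number from the calculation. Here is the reaction as it was drawn: `C=CC[N:9]=[N+:4]=[N-:5].COC(=O)C[C:6]#[CH:2]>>C=CC[n:9]1[n:4][n:5][cH:2][c:6]1CC(=O)OC`.

The step drawn here, read from left to right, is a 1,3-dipolar cycloaddition of an azide to an alkyne.

Partner A is `C=CC[N:9]=[N+:4]=[N-:5]`, which bears N4, N5 and N9, and partner B is `[CH:2]#[C:6]CC(=O)OC`, which bears C2 and C6.

Read the drawing slowly. The azide is a chain of three nitrogens, N9, N4 and N5, with a positive formal charge on N4 and a negative one on N5. N9 carries a methylene that leads to the allyl group's double bond. C6 and C2 are the two ends of a carbon-carbon triple bond. C2 carries a hydrogen, while C6 carries a methylene that leads to the ester group. The new bonds are N9-C6 and N5-C2, so a ring of five atoms closes through N9, N4, N5, C2 and C6.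

Now the forecaster's reasoning. It reasoned that a methylene insulated the ester group from C6. It reasoned that a methylene also insulated the allyl group from N9. It concluded that neither partner would bring electronic activation. It also expected an extra cost from placing the two substituents on neighbouring ring atoms. It guessed a barrier from those two points.

For the lengths, the forecaster mistook N5 for the more nucleophilic end of the azide, which is in fact the substituted nitrogen, N9. It thought C2 the more accessible end of the alkyne. It expected N5-C2 to be the shorter new bond at the transition state, and it expected N9-C6 to stand longer between the two substituted atoms. It guessed a length for each.

Last, the forecaster reasoned that two pi bonds would give way to two sigma bonds. It concluded that the step should release a great deal of energy. It inferred that the forming bonds should still be long at the transition state, and that the transition state would be early.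

Now we can open the calculation and take one thing at a time. Begin at the transition state. The optimised structure has an N5-C2 distance of 2.11 Å at the transition state. The forecast of 2.18 Å for N5-C2 is 0.07 Å longer than the calculated value and counts as a hit.

Now the other new bond. The same structure has an N9-C6 distance of 2.24 Å. The forecast of 2.32 Å for N9-C6 is 0.08 Å longer than the calculated value and counts as a hit.

Those two distances need a yardstick, and the finished ring supplies one. The product, for comparison, has an N9-C6 distance of 1.36 Å at the product end of the path and an N5-C2 distance of 1.36 Å.

Distances are one measure, and electrons give us another. One convention is needed for that. By bond order is meant the Wiberg bond order in the IAO basis, by charge the IAO charge, at B3LYP-D3(BJ)/def2-SVP.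

How far have the two new bonds come? The transition state carries N5-C2 with a bond order of 0.33 at the transition state and N9-C6 with a bond order of 0.26. Put as progress, N5-C2 stands at 24% of its change in bond order, and N9-C6 stands at 20% of its change in bond order. The two forming bonds have made 22% of their change in bond order on average. N5-C2 and N9-C6 are about equally far along at the transition state.

Then look at the bonds that the partners brought with them. The same point on the path has N9-N4 with a bond order of 1.47 at the transition state, N4-N5 with a bond order of 2.09 and C6-C2 with a bond order of 2.53.

On the look of the transition state, the blind forecast that the transition state would be early holds: the transition state is early.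

Before the energies, a glance at the frontier orbitals of the two partners. The gap from the HOMO of partner B to the LUMO of partner A at B3LYP-D3(BJ)/def2-SVP, 6.5 eV, is smaller than the gap from the HOMO of partner A to the LUMO of partner B at B3LYP-D3(BJ)/def2-SVP, 7.1 eV.

Now the energies, and here the ground rules matter. Unless something else is named, barriers are counted from the separated molecules and given in electronic energy with zero-point energy, in the gas phase, at B3LYP-D3(BJ)/def2-TZVP//B3LYP-D3(BJ)/def2-SVP.

Reshaping the two partners for the transition state comes at a price. The electronic distortion energy of partner B at B3LYP-D3(BJ)/def2-SVP in the gas phase, 8.8 kcal/mol, is smaller than that of partner A, 18.8 kcal/mol. Against that price stands an electronic interaction energy of -18.4 kcal/mol between the two distorted partners at the transition state at B3LYP-D3(BJ)/def2-SVP in the gas phase.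

Next, the step as a whole, from one side of the arrow to the other. For the entire reaction the calculation gives a -64.5 kcal/mol reaction energy at B3LYP-D3(BJ)/def2-TZVP//B3LYP-D3(BJ)/def2-SVP in the gas phase, in electronic energy with zero-point energy, between the separate, relaxed molecules of the two sides.

That leaves the climb itself, the question we have been walking toward. Without any correction the climb comes out as a barrier of 9.3 kcal/mol at B3LYP-D3(BJ)/def2-SVP in the gas phase, in electronic energy, above the separated molecules. The reference value for this step is a barrier of 16.0 kcal/mol at B3LYP-D3(BJ)/def2-TZVP//B3LYP-D3(BJ)/def2-SVP in the gas phase, in electronic energy with zero-point energy, above the separated molecules. The blind forecast of 26.5 kcal/mol for the barrier in electronic energy with zero-point energy above the separated molecules at B3LYP-D3(BJ)/def2-TZVP//B3LYP-D3(BJ)/def2-SVP in the gas phase lies 10.5 kcal/mol over the calculated value.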